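The bonds to be made and broken are those of `C[S@:8](=[O:1])[CH2:9][CH2:3]c1cccc(Cl)c1>>C[S:8][OH:1].Clc1cccc([CH:3]=[CH2:9])c1`: H3-O1 forms, H3-C3 breaks, C9-S8 breaks, S8-O1 drops to a single bond, and C3-C9 rises to a double bond. The step drawn here, read from left to right, is a sulfoxide syn elimination.

As with any substrate on a scheme, start with what sits on the reacting atoms. The starting material is a sulfoxide with two different carbon groups on sulfur. S8 carries O1, a methyl group and a two-carbon chain, and it is drawn as a stereocentre. The chain starts at C9, a methylene group joined to S8 and to C3. C9 bears nothing beyond its two hydrogens. C3 carries H3, another hydrogen and the aromatic ring, which makes C3 a benzylic carbon and H3 a benzylic hydrogen. The ring has one substituent besides the chain: a chlorine, meta to the ring carbon that bears C3.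

Now follow the atoms across the arrow. O1 takes H3 from C3. S8 parts from C9 and keeps its methyl group and O1. No outside reagent appears in the drawing: the atom that receives H3 belongs to the same molecule as the carbon that gives it up. Walking along the molecule, the atoms in play run O1, S8, C9, C3, H3. The carbon that gives up hydrogen and the carbon that gives up sulfur are neighbours, so the new double bond lands between them.

One molecule goes in and two come out. The sulfur fragment is `C[S:8][OH:1]`, a sulfenic acid: S8 bears the methyl group and O1, and O1 bears the former H3. The carbon fragment is `[CH2:9]=[CH:3]c1cccc(Cl)c1`, a styrene with C3 attached to the ring and C9 as the terminal methylene group. The chlorine stays on the ring in its meta position, and the methyl group stays on sulfur. Neither of these two groups is on the list of bonds that change.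

A bond's progress is the share made of its change in Wiberg bond order from end to end of the path; the energies, electronic, in the gas phase, at B3LYP-D3(BJ)/def2-SVP, count from the minimum at the reactant end of the path. This step's barrier is 21.8 kcal/mol and its reaction energy +1.1 kcal/mol. The saddle point has H3-O1 at 1.26 Å (bond order 0.43), H3-C3 at 1.36 Å (bond order 0.44) and C9-S8 at 2.32 Å (bond order 0.48). There the three forming and breaking bonds have come 49% of their way on the mean; in its class, 34 steps computed alike, the median is 50% and eight of ten lie between 49% and 52%: this step lies at the lower edge of that span, within a point of its end. Halved at the median of their reaction energies, +1.1 kcal/mol, these steps show a median of 50% at the saddle points of the half with the lower reaction energies and of 51% in the other half: within a point of each other: in this class the two halves do not part; this step is of the half with the lower reaction energies. Over 116 classes computed alike the classes' saddle points lie at a median of 27% in the most downhill third of the classes, by their median reaction energies (-107.7 kcal/mol to -31.9 kcal/mol), of 40% in the middle third and of 51% in the third at the uphill end (-6.0 kcal/mol to +37.8 kcal/mol); this step's class, at +1.1 kcal/mol, stands in the last third; for related steps textbooks know this direction, the more downhill the earlier the saddle point, as the Hammond postulate. In this step's class the bonds have come within 2 points of the class's median in eight of ten or more of the steps: so much to allow for on a next step of the class. Oxidised sulfur needs a larger basis than def2-SVP. With the geometries unchanged, a better level, ωB97M-V/def2-TZVP, gives this step a barrier of 32.4 kcal/mol and a reaction energy of +10.7 kcal/mol. At ωB97M-V/def2-TZVP the median reaction energy for this step's class would be about +10 kcal/mol in place of +1.1 kcal/mol.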